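In `C[Si](C)(C)[N:8]=[N+:9]=[N-:1]` the azide chain runs N8, N9, N1: a trimethylsilyl group sits on N8, and N1 stands at the free end and carries no substituent. In `C[C:3]#[C:5]Br` the triple bond joins C3, which carries a methyl group, to C5, which carries a bromine atom. Each partner differs at its two reacting ends, and two ring closures are open to them.

On the bromo-bearing carbon at substituted nitrogen path, written `C[Si](C)(C)[N:8]=[N+:9]=[N-:1].C[C:3]#[C:5]Br>>C[Si](C)(C)[n:8]1[n:9][n:1][c:3](C)[c:5]1Br`, N8-C5 and N1-C3 form. Its product is `Cc1nnn([Si](C)(C)C)c1Br`, in which the bromine-bearing ring carbon is joined to the silicon-bearing nitrogen. On the bromo-bearing carbon at terminal nitrogen path, written `C[Si](C)(C)[N:8]=[N+:9]=[N-:1].C[C:3]#[C:5]Br>>C[Si](C)(C)[n:8]1[n:9][n:1][c:5](Br)[c:3]1C`, the pairing is crossed: N8-C3 and N1-C5 form. Its product is `C[c:3]1[c:5](Br)[n:1][n:9][n:8]1[Si](C)(C)C`, in which the methyl-bearing ring carbon is joined to the silicon-bearing nitrogen and the bromine-bearing ring carbon is joined to N1. In both cases the two new bonds close a ring of five atoms, made up of the three nitrogens and the two alkyne carbons. The same atoms take part on both paths, and only the pairing differs.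

Which pairing should come with the lower barrier? From the structures alone, the forecaster mistook N1 for the nucleophilic end, which in an azide is the substituted nitrogen, here N8, and so expected N8 to accept electron density. The forecaster reasoned that the bromine on C5 would pull density through the sigma framework and push lone-pair density back into the pi system. The forecaster judged that the net effect would make the methyl-bearing C3 the more electrophilic site. The forecaster reasoned that this polarity would pair N1 with C3 and N8 with C5. On that mistaken view of the azide, the forecaster thought that the frontier orbitals would have their largest coefficients on C3 and N1, though the azide's HOMO is in fact larger on N8. The forecaster assumed that a methyl group and a bromine atom would be of comparable size, and that the trimethylsilyl group would penalise neither pairing strongly. The forecaster argued that the electronic match would decide. The forecaster expected that the path with bromine next to the substituted nitrogen would have the lower barrier, and that the margin would be moderate but clear.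

In what follows, barriers are counted from the separated molecules; unless something else is named they are given in electronic energy, in the gas phase, at ωB97M-V/def2-TZVP//B3LYP-D3(BJ)/def2-SVP. The blind forecast that the bromo-bearing carbon at substituted nitrogen path would have the lower barrier holds: the barrier in electronic energy above the separated molecules at ωB97M-V/def2-TZVP//B3LYP-D3(BJ)/def2-SVP in the gas phase on the bromo-bearing carbon at substituted nitrogen path, 23.2 kcal/mol, is lower than that on the bromo-bearing carbon at terminal nitrogen path, 24.4 kcal/mol. Turning to the size of the gap: the blind forecast of 2.0 kcal/mol for the gap by which the bromo-bearing carbon at substituted nitrogen path would lie below the other, both barriers taken in electronic energy above the separated molecules at ωB97M-V/def2-TZVP//B3LYP-D3(BJ)/def2-SVP in the gas phase, came out 0.8 kcal/mol too large, which counts as a hit. The barrier in electronic energy above the separated molecules at ωB97M-V/def2-TZVP//B3LYP-D3(BJ)/def2-SVP in the gas phase of the bromo-bearing carbon at substituted nitrogen path lies 1.2 kcal/mol below that of the bromo-bearing carbon at terminal nitrogen path. On these barriers, the bromo-bearing carbon at substituted nitrogen path is favoured over the bromo-bearing carbon at terminal nitrogen path, of the paths computed.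

The next question concerns the structures that carry these barriers. For the two saddle points, the bond orders are of Wiberg's kind, in the IAO basis and the charges are IAO charges, at B3LYP-D3(BJ)/def2-SVP. Each transition state holds the reacting atoms in a ring of five atoms. How far have the forming bonds come on each path? The transition state is early in both paths. At the transition state of the bromo-bearing carbon at substituted nitrogen path, N8-C5 and N1-C3 are about equally far along. N1-C5 and N8-C3 are about equally far along at the transition state of the bromo-bearing carbon at terminal nitrogen path. The two paths are about the same in the mean share of their change in bond order that the two forming bonds have made and the synchronicity, all at the transition state.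

What remains to compare is the charge on the reacting atoms, taken one atom at a time. On the silicon-bearing nitrogen, the charge on N8 at the transition state of the bromo-bearing carbon at substituted nitrogen path, -0.42 e, is more positive than that at the transition state of the bromo-bearing carbon at terminal nitrogen path, -0.45 e. The free end of the azide appears as N1 with a charge of -0.19 e at the transition state of the bromo-bearing carbon at substituted nitrogen path and as N1 with a charge of -0.17 e at the transition state of the bromo-bearing carbon at terminal nitrogen path. The bromine-bearing carbon appears as C5 with a charge of -0.19 e at the transition state of the bromo-bearing carbon at substituted nitrogen path and as C5 with a charge of -0.21 e at the transition state of the bromo-bearing carbon at terminal nitrogen path. The methyl-bearing carbon appears as C3 with a charge of -0.04 e at the transition state of the bromo-bearing carbon at substituted nitrogen path and as C3 with a charge of -0.02 e at the transition state of the bromo-bearing carbon at terminal nitrogen path.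

The two products carry the same groups on the same ring atoms' skeleton and differ in where bromine and methyl stand. For these two end points, the reaction energy in electronic energy between the separate, relaxed molecules of the two sides at ωB97M-V/def2-TZVP//B3LYP-D3(BJ)/def2-SVP in the gas phase on the bromo-bearing carbon at terminal nitrogen path, -69.8 kcal/mol, and that on the bromo-bearing carbon at substituted nitrogen path, -69.7 kcal/mol, are about the same. Finally, for the same two transition states, the barrier in electronic energy above the separated molecules at B3LYP-D3(BJ)/def2-SVP in the gas phase on the bromo-bearing carbon at terminal nitrogen path, 19.3 kcal/mol, is higher than that on the bromo-bearing carbon at substituted nitrogen path, 17.2 kcal/mol.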